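Start with what the forecaster could see, and what it could not. It had the drawn structures, the list of bonds that change, and the question. It had no number from any calculation. You are in the same position for a moment, so look at the reactant `C[CH:5](C#N)[CH:7](O)[N:1]=[CH2:6]`. C7 carries four things: a hydroxyl group, the imine nitrogen N1, the hydrogen H7, and the carbon C5. C5 in turn carries a methyl group and a cyano group. What has to happen? C7-C5 breaks, C7-H7 breaks, and C5-H7 forms. The three reacting atoms make a ring of three. One fragment leaves as `CCC#N`, and the other is `[H]/[O+]=[C-:7]\[N:1]=[CH2:6]`, in which C7 has only two neighbours.

How did the forecaster get from there to its guesses? The forecaster reasoned that a hydrogen bridging two separating carbons would be costly. It thought that the hydroxyl group and N1 would support the developing divalent carbon with their lone pairs. It thought that the cyano group would help C5 to take up the arriving hydrogen. The forecaster judged this help to be limited, and it expected the change from a molecule saturated at C7 to a divalent carbon species plus a nitrile to cost a great deal of energy. The barrier should then be high. From the same cost the forecaster inferred that the saddle point should lie late. It pictured the carbon-carbon bond as largely gone there, and it expected the old bond to hydrogen to be substantially stretched.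

Now to the calculation, geometry before energy. Where do the two breaking bonds start? The calculation gives C7-C5 measuring 1.55 Å at the reactant end of the path and C7-H7 measuring 1.10 Å. At the saddle point it gives C7-C5 measuring 2.48 Å at the transition state. On this distance, the forecast of 2.30 Å for C7-C5 is 0.18 Å shorter than the calculated value. And the hydrogen? The calculation finds C7-H7 measuring 1.26 Å. On that length, the forecast of 1.45 Å for C7-H7 is 0.19 Å longer than the calculated value. For the new bond the calculation gives C5-H7 measuring 1.48 Å, and C5-H7 at the transition state, 1.48 Å, is longer than C7-H7, 1.26 Å.

Lengths are one view; how far has each bond changed? You need a convention here: charges are IAO charges and bond orders are Wiberg bond orders in the IAO basis, at B3LYP-D3(BJ)/def2-SVP. By the calculation, C7-C5 has covered 72% of the way to its product bond order at the transition state, while C7-H7 has covered 35% of the way to its product bond order and C5-H7 has covered 35% of the way to its product bond order. As for the sequence, along the path C7-C5 changes before C7-H7, and along the path C5-H7 lags behind C7-C5. Which atoms move in the imaginary mode? The saddle point has a single imaginary frequency of 935i cm-1, in which C5-H7 makes up 71% of the stretching of the three forming and breaking bonds in the imaginary mode and C7-C5 makes up 0% of the stretching of the three forming and breaking bonds in the imaginary mode. Averaged over the set, the three forming and breaking bonds have made 47% of their change in bond order on average at the transition state. On the place of the saddle point along the way: the blind forecast that the transition state would be late does not hold: the saddle point is central.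

That leaves the energies, and again a convention comes with them: energies are given in electronic energy at ωB97M-V/def2-TZVP//B3LYP-D3(BJ)/def2-SVP in the gas phase, unless something else is named, and a barrier is counted from the minimum at the reactant end of the path. What does the fragmentation cost from end to end? The calculation gives a reaction energy in electronic energy between the minima at the two ends of the path at ωB97M-V/def2-TZVP//B3LYP-D3(BJ)/def2-SVP in the gas phase that comes to 45.5 kcal/mol. How high is the climb? Two other levels can be heard on the way: the calculation gives a barrier of 64.4 kcal/mol in electronic energy above the minimum at the reactant end of the path at B3LYP-D3(BJ)/def2-SVP in the gas phase. It also gives a barrier of 74.7 kcal/mol in electronic energy above the minimum at the reactant end of the path at M06-2X/def2-TZVP//B3LYP-D3(BJ)/def2-SVP in the gas phase. Finally it gives a barrier of 75.4 kcal/mol in electronic energy above the minimum at the reactant end of the path at ωB97M-V/def2-TZVP//B3LYP-D3(BJ)/def2-SVP in the gas phase. On this height, the blind forecast of 65.0 kcal/mol for the barrier in electronic energy above the minimum at the reactant end of the path at ωB97M-V/def2-TZVP//B3LYP-D3(BJ)/def2-SVP in the gas phase lies 10.4 kcal/mol under the calculated value.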